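The bonds that have to be made and broken are all marked by atom label in the reaction as drawn: `COC(=O)O[C:7]1=[CH:5][C@H:2](c2ccccc2)[N:9]=[N:8][CH2:1]1>>COC(=O)O[C:7](/[CH:5]=[CH:2]\c1ccccc1)=[CH2:1].[N:9]#[N:8]`. The step drawn here, read from left to right, is a retro-Diels-Alder loss of dinitrogen from a 3,6-dihydropyridazine to a diene.

The reactant is a six-membered ring of four carbons and two nitrogens. Going round it, the atoms are C1, C7, C5, C2, N9 and N8, and N8 closes back onto C1. N8 and N9 share a double bond, the azo unit of the ring. C5 and C7 share the ring's one carbon-carbon double bond. C1 is a methylene carbon with two hydrogens, set between N8 and C7. C2 carries one hydrogen and a phenyl group, lies between N9 and C5, and is the one stereocentre of the molecule. C5 carries one hydrogen. C7 carries no hydrogen; its substituent is the oxygen of a methyl carbonate group. None of the bonds in that group or in the phenyl group changes.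

Two bonds break: C2-N9 and C1-N8. These are the two links that tie the nitrogens to the carbon frame. Nothing is joined here that was unjoined in the reactant; what gets made is extra bond order between atoms that are already neighbours. N8-N9 rises to a triple bond, and the two nitrogens leave as dinitrogen. C2-C5 rises to a double bond. C7-C1 rises to a double bond. C5-C7 drops to a single bond.

The ring is gone, and the organic product is an open chain. C1 is now a terminal methylene group on C7, which still bears the carbonate oxygen. C2 is now an alkene carbon bearing its hydrogen and the phenyl group, drawn cis to C7, and the stereocentre is gone.

Counted from the reactant at its lowest located minimum; in this class one molecule passes through the saddle point; all at B3LYP-D3(BJ)/def2-SVP, geometries and harmonic frequencies too, as an ideal gas at 298.15 K and 1 atm. Added here are the changes in zero-point energy and thermal enthalpy and the entropy term, which is minus the temperature times the change in entropy. The barrier goes from 9.9 kcal/mol in electronic energy to 7.9 kcal/mol in free energy: by -2.0 kcal/mol. By itself the entropy term is -0.1 kcal/mol: on one molecule's way to the saddle point, translation and nearly all rotation stay as they were. Over 337 counted reactions of the class: a median of -1.9 kcal/mol, -2.3 kcal/mol to -1.3 kcal/mol for four in five; here it lies inside that range. A margin of 0.6 kcal/mol around the electronic barrier less 1.9 kcal/mol took in at least four in five of these reactions: keep it for a further reaction. Here: 8.0 kcal/mol with the median correction, 7.9 kcal/mol by the calculation: 0.1 kcal/mol apart, inside the margin.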